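`CO[B:9](OC)[CH2:1]/[CH:3]=[CH:8]/Cl.FC(F)C[CH:2]=[O:7]`

The ring in which the bonds change holds six atoms at the saddle point, C1, C3, C8, C2, O7 and B9, in the shape of a boat, and the step that passes through it is drawn as `CO[B:9](OC)[CH2:1]/[CH:3]=[CH:8]/Cl.FC(F)C[CH:2]=[O:7]>>CO[B:9](OC)[O:7][C@@H:2](CC(F)F)[C@H:8](Cl)[CH:3]=[CH2:1]`. As drawn, from left to right, this step is an allylboration of an aldehyde. The boron partner is `CO[B:9]([CH2:1]/[CH:3]=[CH:8]/Cl)OC`. B9 carries two methoxy groups and C1, a methylene carbon; C1 is joined to C3, and C3 is doubly bonded to C8. C8 bears one hydrogen and one chlorine atom, and the double bond is drawn with C1 and the chlorine trans to each other. The other partner is `[O:7]=[CH:2]CC(F)F`. Its carbonyl carbon is C2 and its carbonyl oxygen is O7. C2 bears a hydrogen and a methylene group, and that methylene is joined to a carbon that holds two fluorine atoms and one hydrogen.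

Two bonds form in this step and one breaks. C8-C2 forms, joining the chlorine-bearing end of the chain to the carbonyl carbon. B9-O7 forms, joining boron to the carbonyl oxygen. C1-B9 breaks, parting boron from the methylene end of the chain. Three further bonds change order as drawn: C3-C1 rises to a double bond, C8-C3 drops to a single bond and O7-C2 drops to a single bond.

The product is `[CH2:1]=[CH:3][C@@H:8](Cl)[C@H:2](CC(F)F)[O:7][B:9](OC)OC`. C1 is now a terminal methylene, doubly bonded to C3, and C3 carries one hydrogen and is singly bonded to C8. C8 holds the chlorine atom, a hydrogen, C3 and C2. C2 holds O7, a hydrogen, C8 and the methylene group of the former aldehyde. Both C2 and C8 are stereocentres in the product, each with the configuration drawn. B9 now holds three oxygen atoms: those of the two methoxy groups and O7. The chlorine stays on C8 throughout, and the two fluorine atoms stay on their carbon, two bonds from C2.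

At B3LYP-D3(BJ)/def2-SVP in the gas phase: electronic energies, counted from the complex of the two partners; a bond's progress is the share made of its change in Wiberg bond order between the path's two ends. The barrier comes to 18.6 kcal/mol, the reaction energy to -36.4 kcal/mol. The saddle point in numbers: C8-C2 2.28 Å (bond order 0.29), B9-O7 1.57 Å (bond order 0.68) and C1-B9 1.80 Å (bond order 0.63). The 67 steps of its class, computed alike, have a median of 38% for how far the three forming and breaking bonds have come at the saddle point, and eight of ten lie between 29% and 45%; here it is 41% on the mean: this step lies inside that span. Cut in two at their median reaction energy, -36.4 kcal/mol, these steps part so: the more downhill half has its saddle points at a median of 34%, the other half at 43%: in this class the bonds have come less far at the saddle points of the more downhill steps; this step is of the more downhill half. The 87 classes computed alike, cut in three by their median reaction energies: in the most downhill third (-107.9 kcal/mol to -31.5 kcal/mol) the classes' saddle points lie at a median of 27%, in the middle third at 39%, in the third at the uphill end (-9.5 kcal/mol to +39.7 kcal/mol) at 51%; this step's class, at -36.4 kcal/mol, is of the first third; for related steps textbooks know this direction, the more downhill the earlier the saddle point, as the Hammond postulate.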